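Here is everything the forecaster had in front of it, and I want you to look at it the same way before we touch a single number: `C[CH3:7].C=[C:8](C)[N@@H+:4](C)[O-:5]>>C=[C:8](C)[CH2:7]C.C[NH:4][OH:5]`. What comes to mind first? The forecaster thought of one concerted group transfer. It pictured C7 attaching to C8 while H7 would move over to O5 and the N4-C8 bond would dissolve.

Let us read the drawing together. Two bonds form, C7-C8 and O5-H7, and two break, N4-C8 and C7-H7. Partner A is `C=[C:8](C)[N@@H+:4](C)[O-:5]`, which bears N4, O5 and C8, and partner B is `C[CH3:7]`, which bears H7 and C7. In partner A the atom N4 bears a formal positive charge and O5 a formal negative one, and these two atoms are bonded to each other. C8 is an alkene carbon, and it carries a methyl group and N4. Partner B is simply two methyl groups joined to each other.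

So what can you estimate from that alone? The forecaster judged the carbon-hydrogen bond of partner B to be strong and unpolarised. It reasoned that nothing on partner B would help. It expected O5 to be eager to take up the proton, and it expected the alkene at C8 to assist the cleavage of N4-C8. The forecaster argued that the carbon-hydrogen bond would have to be substantially stretched before any new bonding could pay off. It concluded that this stretching would set the barrier. It expected a central transition state on the same grounds. It expected N4-C8 to be clearly elongated at that point and O5-H7 to be still some way from a finished bond.

Now to the calculation, and first its ground rules: unless something else is named, an energy here is an electronic energy at ωB97M-V/def2-TZVP on geometries from B3LYP-D3(BJ)/def2-SVP in the gas phase, and a barrier is counted from the separated molecules. Start with the orbitals of the separated partners. Partner A has the HOMO of partner A at -5.3 eV at B3LYP-D3(BJ)/def2-SVP and the LUMO of partner A at -0.1 eV at B3LYP-D3(BJ)/def2-SVP. Partner B has the HOMO of partner B at -9.3 eV at B3LYP-D3(BJ)/def2-SVP and the LUMO of partner B at 1.7 eV at B3LYP-D3(BJ)/def2-SVP. Which pairing lies closer? The gap from the HOMO of partner B to the LUMO of partner A at B3LYP-D3(BJ)/def2-SVP, 9.1 eV, is larger than the gap from the HOMO of partner A to the LUMO of partner B at B3LYP-D3(BJ)/def2-SVP, 7.0 eV.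

What does it cost to bend the partners into the shape they take at the top of the climb? Partner A asks for 24.8 kcal/mol of electronic energy to distort partner A into its transition-state shape at B3LYP-D3(BJ)/def2-SVP in the gas phase. Partner B asks for 75.6 kcal/mol of electronic energy to distort partner B into its transition-state shape at B3LYP-D3(BJ)/def2-SVP in the gas phase. Once they are in that shape, the two meet with an electronic interaction energy of -53.8 kcal/mol between the two distorted partners at the transition state at B3LYP-D3(BJ)/def2-SVP in the gas phase. The 24.8 kcal/mol of electronic energy to distort partner A, the 75.6 kcal/mol of electronic energy to distort partner B and the electronic interaction energy of -53.8 kcal/mol between them add up to the barrier of 46.6 kcal/mol in electronic energy above the separated molecules at B3LYP-D3(BJ)/def2-SVP in the gas phase. Now the number you came for: the climb comes out as a barrier in electronic energy above the separated molecules at ωB97M-V/def2-TZVP//B3LYP-D3(BJ)/def2-SVP in the gas phase that comes to 53.5 kcal/mol. The blind forecast of 55.0 kcal/mol for the barrier in electronic energy above the separated molecules at ωB97M-V/def2-TZVP//B3LYP-D3(BJ)/def2-SVP in the gas phase lies 1.5 kcal/mol over the calculated value and counts as a hit.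

And the two ends of the step? Here the calculation arrives at a -20.9 kcal/mol reaction energy in electronic energy between the separate, relaxed molecules of the two sides at ωB97M-V/def2-TZVP//B3LYP-D3(BJ)/def2-SVP in the gas phase.

Go now to the saddle point itself, which the calculation marks with a single imaginary frequency of 372i cm-1. Which atoms carry that motion? C7-C8 makes up 47% of the stretching of the four forming and breaking bonds in the imaginary mode, and C7-H7 makes up 44% of the stretching of the four forming and breaking bonds in the imaginary mode. O5-H7 makes up 8% of the stretching of the four forming and breaking bonds in the imaginary mode, and N4-C8 makes up 1% of the stretching of the four forming and breaking bonds in the imaginary mode.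

Now the bonds one at a time, beginning with the new bond to oxygen. Its final value is an O5-H7 distance of 0.97 Å at the product end of the path, and the optimised saddle point has an O5-H7 distance of 1.04 Å at the transition state. The forecast of 1.30 Å for O5-H7 is 0.26 Å longer than the calculated value. What about the bond that breaks on partner A? The path opens with an N4-C8 distance of 1.49 Å at the reactant end of the path and arrives at an N4-C8 distance of 1.56 Å at the transition state. The forecast of 2.05 Å for N4-C8 is 0.49 Å longer than the calculated value. Two bonds remain. The carbon-hydrogen bond of partner B opens at a C7-H7 distance of 1.10 Å at the reactant end of the path and stands at a C7-H7 distance of 1.69 Å at the transition state. The new carbon-carbon bond has a C7-C8 distance of 2.17 Å and closes at a C7-C8 distance of 1.51 Å at the product end of the path.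

How far has each bond come? Bond orders are Wiberg bond orders in the IAO basis and charges are IAO charges, at B3LYP-D3(BJ)/def2-SVP. C7-H7 has made 81% of its change in bond order at the transition state, and O5-H7 has made 75% of its change in bond order. C7-C8 has made 42% of its change in bond order, and N4-C8 has made 11% of its change in bond order. On the sequence, along the path C7-C8 changes before N4-C8. Along the path the bonds change in one stage. On average the four forming and breaking bonds stand at 52% of their change in bond order at the transition state. The blind forecast that the transition state would be central holds: this is a central transition state.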